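`CO[C:9]1=[C:4](Cl)[C@@H:3]2CC[C@H:5]1[C:7]2=[O:6]>>CO[C:9]1=[CH:5]CC[CH:3]=[C:4]1Cl.[C-:7]#[O+:6]`

`CO[C:9]1=[C:4](C=O)[C@H:3]2CC[C@@H:5]1[C:7]2=[O:6]>>CO[C:9]1=[CH:5]CC[CH:3]=[C:4]1C=O.[C-:7]#[O+:6]`

The two reactions shown share their class: either one, taken from left to right as drawn, is a cheletropic loss of carbon monoxide from a cyclic ketone to a diene.

One change separates the two structures: the chloro member carries a chlorine atom on C4, the formyl member a formyl group on C4. The left-hand side of each reaction is one molecule, a cyclic ketone whose carbonyl carbon C7 is bonded to both C3 and C5, with a double bond between C4 and C9. The right-hand side is two molecules: a six-membered ring diene and carbon monoxide. The bond changes are the same for both members. C3-C7 and C5-C7 break. C3-C4 rises to a double bond, and so does C9-C5. C4-C9 drops to a single bond. C7-O6, the carbonyl double bond on the left, is the triple bond of carbon monoxide on the right. The changed group stands directly on an atom whose bonds change. On the left-hand side that atom is C4 at one end of the ring double bond, next to C3 and two bonds from C7. On the right-hand side the group sits on the same C4, now an inner carbon of the diene.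

Structures are not part of the comparison: reactants and products are the gas-phase ones in both media; only the medium changes; the reaction energies stay electronic and at B3LYP-D3(BJ)/def2-SVP; lower means further towards the negative; at 1.0 kcal/mol or less apart, two reaction energies are too close to call; both reaction energies are defined alike: the difference between the separate, relaxed molecules of the two sides, with the left-hand side subtracted.

In the gas phase, 10.0 kcal/mol is computed as the reaction energy of the chloro member, 12.8 kcal/mol as that of the formyl member: a difference of 2.8 kcal/mol, and the chloro member lies lower.

For the reaction energy in a conductor-like polarizable continuum model of toluene the calculation returns 10.5 kcal/mol for the chloro member and 13.4 kcal/mol for the formyl member; the difference comes to 2.9 kcal/mol, and the lower value belongs to the chloro member.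

The difference, the formyl member's reaction energy less the chloro member's, is itself a reaction energy: that of a formal exchange, the formyl member's reaction run forwards and the chloro member's run backwards.

The shifts from the gas phase to the conductor-like model of toluene are +0.5 kcal/mol (the chloro member) and +0.6 kcal/mol (the formyl member); with its sign, the difference is +2.8 kcal/mol before and +2.9 kcal/mol after the change, 0.1 kcal/mol apart.

For 320 pairs from 264 reactions of the class, a reaction energy shifts by 1.3 kcal/mol in the median, a difference by 0.2 kcal/mol (sizes only); eight in ten differences change by 0.4 kcal/mol at most; of 192 pairs with a lower member in the gas phase, that member is still the lower in the conductor-like model of toluene in 178, the other one in none, and the call is too close in 14; this pair is part of that count.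

If the pair is a new one of this class, estimate the difference in the conductor-like model of toluene by the one in the gas phase; eight times out of ten the two lie within 0.4 kcal/mol; of the 192 ranked pairs the ranking survives in 178; one reaction energy alone shifts by 1.3 kcal/mol in the median, at least double the 0.2 kcal/mol of a difference; what is measured is the change of medium, not the error of the continuum model.

This pair: a change of 0.1 kcal/mol in the difference, within the 0.4 kcal/mol that covers eight pairs in ten; and the chloro member keeps the lower reaction energy from the gas phase to the conductor-like model of toluene.

How often such an estimate holds was counted on some computed cases of the class; for further cases it may hold less often.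

With the geometries unchanged, a better level, ωB97M-V/def2-TZVP, gives gas-phase reaction energies of +5.8 kcal/mol for the chloro member and +7.5 kcal/mol for the formyl member.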